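The ring of atoms in which the bonds change has six members, and the step as drawn is `FC(F)(F)[C:9]([CH:2]=[CH2:7])=[O:1].C/[CH:5]=[CH:4]\c1ccco1>>C[C@@H:5]1[O:1][C:9](C(F)(F)F)=[CH:2][CH2:7][C@@H:4]1c1ccco1`. As drawn, from left to right, this step is a hetero-Diels-Alder reaction of a heterodiene with an alkene. Two molecules stand on the left. The first, `[CH2:7]=[CH:2][C:9](=[O:1])C(F)(F)F`, is a vinyl ketone bearing a trifluoromethyl group, and its chain of O1, C9, C2 and C7 is the heterodiene. One end of that chain is the carbonyl oxygen O1, the other the methylene end C7. The trifluoromethyl group stands on C9, and C2 carries a single hydrogen. The second molecule, `C/[CH:5]=[CH:4]\c1ccco1`, is the alkene, with its double bond between C4 and C5. A methyl group stands on C5. A furan ring stands on C4, joined through the ring carbon next to the furan oxygen. The methyl group and the furan ring are drawn cis across the double bond. One molecule stands on the right, `C[C@@H:5]1[O:1][C:9](C(F)(F)F)=[CH:2][CH2:7][C@@H:4]1c1ccco1`, a dihydropyran with O1 as its ring oxygen. Two bonds are new: C7-C4 joins the methylene end to the carbon with the furan ring, and O1-C5 joins the carbonyl oxygen to the carbon with the methyl group. No two atoms bonded on the left stand unbonded on the right. C9-O1 drops to a single bond, C7-C2 drops to a single bond, and C4-C5 drops to a single bond. C2-C9 rises to a double bond, which makes the ring an enol ether. C4 and C5 are stereocentres in the product, each drawn with a defined configuration.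

Energies, geometries and harmonic frequencies alike come from B3LYP-D3(BJ)/def2-SVP, gas phase; a reaction energy here is the product side's energy less the reactant side's, taken between the separate, relaxed molecules of the two sides; in this class two molecules become one; each species counts as an ideal gas at 1 atm, 298.15 K. In electronic energy the reaction energy is -33.2 kcal/mol, in free energy -13.4 kcal/mol: this step's correction comes to +19.8 kcal/mol. The entropy term alone comes to +16.2 kcal/mol: the product is one molecule where two moved and turned freely, and that motion is now vibration; the remaining +3.6 kcal/mol of the correction comes from zero-point energy and thermal enthalpy. Across all classes, over 22,021 computed steps in which two molecules become one (none larger than 28 non-hydrogen atoms), +18.1 kcal/mol is the median correction, and from +16.1 kcal/mol to +19.7 kcal/mol lie four in five; where no class is known, add 18.1 kcal/mol to the electronic reaction energy and keep a margin of 2.0 kcal/mol. That count is mostly of cycloadditions, though, and a whole class of any kind can lie outside its margin, often at about 15 kcal/mol. Within the class, over 174 counted steps, the correction has its median at +19.1 kcal/mol; +18.3 kcal/mol to +19.8 kcal/mol holds four of five; this step lies at the upper end of that range. For a further step of the class: add 19.1 kcal/mol to its electronic reaction energy to obtain the one in free energy; margin 0.8 kcal/mol, that range's farthest reach from its median; neither margin says how accurate a reaction energy is at this level: each measures the spread of the correction. On this step, by the count of molecules alone, -33.2 kcal/mol plus 18.1 kcal/mol gives -15.1 kcal/mol, 1.7 kcal/mol from the computed -13.4 kcal/mol: inside the count's margin of 2.0 kcal/mol. The class's rule, worked likewise: -33.2 kcal/mol plus 19.1 kcal/mol gives -14.1 kcal/mol, 0.7 kcal/mol from the computed -13.4 kcal/mol, inside the class's margin of 0.8 kcal/mol; here the class's rule comes nearer.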